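`CC(=O)OC[C:2]1=[C:3](C(F)(F)F)[C@H:7]2CC[C@@H:6]1[C:1]2=[O:8]>>CC(=O)OC[C:2]1=[CH:6]CC[CH:7]=[C:3]1C(F)(F)F.[C-:1]#[O+:8]`

`O=C[C:2]1=[C:3](C(F)(F)F)[C@@H:7]2CC[C@H:6]1[C:1]2=[O:8]>>O=C[C:2]1=[CH:6]CC[CH:7]=[C:3]1C(F)(F)F.[C-:1]#[O+:8]`

One class holds both reactions shown: taken from left to right as drawn, either one is a cheletropic loss of carbon monoxide from a cyclic ketone to a diene.

Note to self, the common ground: the acetoxymethyl member and the formyl member share their skeleton. On the left-hand side of each stands one bridged bicyclic ketone, a six-membered carbon ring spanned by a one-carbon carbonyl bridge. On the right-hand side of each stand two molecules, a six-membered ring diene and carbon monoxide.

Now the atoms, with the same labels in both members. On the left, C1 is the carbonyl carbon, bonded to O8, C6 and C7. C2 and C3 are the two ends of the ring double bond, C3 carries the trifluoromethyl group, and two methylene carbons link C6 to C7.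

Gone on the right are C7-C1 and C6-C1, the two bonds that break. The right-hand side has no bond between atoms that are unbonded on the left; its new features are changed bond orders. C7-C3 rises to a double bond, C2-C6 rises to a double bond, and C3-C2 drops to a single bond. C1-O8, a double bond on the left, is the triple bond of carbon monoxide on the right.

The one changed group stands on C2: acetoxymethyl in the acetoxymethyl member, formyl in the formyl member. C2 is itself an atom whose bonds change. On the left the group's carbon C2 is next to C6 and two bonds from C1; on the right C2 is an inner carbon of the diene, between C3 and C6.

Right-hand side less left-hand side, taken between the separate, relaxed molecules of the two sides: that is either member's reaction energy; a difference of 1.0 kcal/mol or less is too close to call; above that, the lower reaction energy is the more negative or less positive one; only the kind of energy changes; level and medium stay B3LYP-D3(BJ)/def2-SVP and the gas phase; structures are not part of the comparison: reactants and products are those of B3LYP-D3(BJ)/def2-SVP, and so are the harmonic frequencies; zero-point correction means adding, for each molecule, the energy that its harmonic vibrations keep at absolute zero.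

Taken in electronic energy, the reaction energy is 12.3 kcal/mol in the acetoxymethyl member's case and 10.2 kcal/mol in the formyl member's; the two differ by 2.1 kcal/mol, with the formyl member the lower.

In the zero-point-corrected energy the reaction energy of the acetoxymethyl member is 8.3 kcal/mol and that of the formyl member 6.2 kcal/mol; the two differ by 2.1 kcal/mol, with the formyl member the lower.

The difference, the formyl member's reaction energy less the acetoxymethyl member's, is itself a reaction energy: that of a formal exchange, the formyl member's reaction run forwards and the acetoxymethyl member's run backwards.

On going from electronic energy to the zero-point-corrected energy the reaction energy of the acetoxymethyl member shifts by -4.0 kcal/mol, the one of the formyl member by -4.0 kcal/mol: the difference stays at -2.1 kcal/mol, the same to the tenth.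

For 320 counted pairs from 264 reactions of the class, a reaction energy shifts by 4.1 kcal/mol in the median, a difference by 0.1 kcal/mol (sizes only); eight in ten differences change by 0.3 kcal/mol at most; of 192 pairs with a lower member in electronic energy, that member is still the lower in the zero-point-corrected energy in 178, the other one in none, and the call is too close in 14; this pair is one of the pairs counted for the class.

In the case of one more pair from this class, carry the difference in electronic energy over unchanged; eight times out of ten the difference in the zero-point-corrected energy lies within 0.3 kcal/mol of that; in 178 of the 192 ranked pairs the lower member stays the same; one reaction energy alone shifts by 4.1 kcal/mol in the median, at least double the 0.1 kcal/mol of a difference; whether the harmonic treatment is right in itself, these counts do not say.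

The rule holds exactly here: the difference is the same to the tenth at both settings; the ranking is the same both times: the formyl member lies lower in electronic energy and in the zero-point-corrected energy.

How often such an estimate holds was counted on some computed cases of the class; for further cases it may hold less often.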